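Start with the groups on the reacting atoms, and read them off the drawing: `CC(=O)[N-:2][N+:5](C)=[CH2:1].c1coc([C:8]#[CH:9])n1>>CC(=O)[N:2]1[N:5](C)[CH2:1][CH:9]=[C:8]1c1ncco1`. As drawn, from left to right, this step is a 1,3-dipolar cycloaddition of an azomethine imine to an alkyne. What does N2 carry in the azomethine imine `[CH2:1]=[N+:5](C)[N-:2]C(C)=O`? It carries an acetyl group and the formal negative charge. Its neighbour N5 carries a methyl group and the formal positive charge, and it is double-bonded to C1, a methylene end. And the partner, `[CH:9]#[C:8]c1ncco1`? You have a terminal alkyne here: C9 bears one hydrogen, and C8 bears an oxazole ring, attached at the ring carbon between the ring's oxygen and nitrogen. Which bonds are new on the right? C1-C9 forms, joining the methylene end to the hydrogen-bearing alkyne carbon, and N2-C8 forms, joining the acetyl-bearing nitrogen to the carbon with the oxazole ring. What becomes of the bonds already there? C1-N5 drops to a single bond, and C9-C8, a triple bond on the left, is a double bond on the right. On the product side you find one neutral molecule, `CC(=O)[N:2]1[C:8](c2ncco2)=[CH:9][CH2:1][N:5]1C`, with no formal charges and a new five-membered ring. Going round that ring, you meet N2, N5, C1, C9 and C8.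

Each reaction energy is taken between the separate, relaxed molecules of the two sides; both levels are run on one set of geometries, from B3LYP-D3(BJ)/def2-SVP; the comparison is of electronic energies in the gas phase. This step's reaction energy is -65.3 kcal/mol at B3LYP-D3(BJ)/def2-SVP and -56.6 kcal/mol at B3LYP-D3(BJ)/def2-TZVP, a shift of +8.7 kcal/mol. Within the class, over 448 counted steps, the same change of level shifts the reaction energy by +9.2 kcal/mol in the median, by +8.2 kcal/mol to +10.2 kcal/mol in eight of ten; among those counted, this step lies inside that span. For a further step of this class, the reaction energy at B3LYP-D3(BJ)/def2-TZVP is estimated as the one at B3LYP-D3(BJ)/def2-SVP plus 9.2 kcal/mol; 1.0 kcal/mol is the margin, that span's farthest reach from its median; that margin is on the change of level alone. This step by the rule: -65.3 kcal/mol plus 9.2 kcal/mol comes to -56.1 kcal/mol; the calculation at B3LYP-D3(BJ)/def2-TZVP has -56.6 kcal/mol, 0.5 kcal/mol away, inside the margin; the rule aside, 8.7 kcal/mol separates the value at B3LYP-D3(BJ)/def2-SVP from the value at B3LYP-D3(BJ)/def2-TZVP.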